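The carbamoyl member: `C/[CH:9]=[CH:6]/[CH2:5][CH2:3]/[CH:2]=[CH:1]/C(N)=O>>C[C@@H:9]([CH:6]=[CH2:5])[C@@H:1](C(N)=O)[CH:2]=[CH2:3]`

The acetamido member: `CC(=O)N/[CH:1]=[CH:2]/[CH2:3][CH2:5]/[CH:6]=[CH:9]/C>>CC(=O)N[C@@H:1]([C@H:9](C)[CH:6]=[CH2:5])[CH:2]=[CH2:3]`

Read from left to right, both reactions drawn here are of one class: each is a Cope rearrangement.

In both reactions the reacting atoms are C1, C2, C3, C5, C6 and C9, and the bond changes are the same. Each reactant is an open-chain diene: the double bonds C2-C1 and C9-C6 stand at the two ends of a link of two methylene carbons, C3 and C5, and a methyl group stands on C9. The bond C9-C1 forms and the bond C5-C3 breaks. C9-C6 drops to a single bond and C6-C5 rises to a double bond; C2-C1 drops to a single bond and C3-C2 rises to a double bond. The one group that is changed stands on C1, an atom that gains a bond. In the carbamoyl member, C1 carries the carbamoyl group through its carbonyl carbon; in the acetamido member, C1 carries the acetamido group through its nitrogen, which bears a hydrogen and an acetyl group. Each product is again an open-chain diene, with a vinyl group on C1, made up of C2 and C3, and a vinyl group on C9, made up of C6 and C5. C1 keeps the changed group and C9 keeps its methyl group.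

No lower barrier is named where the two lie within 1.0 kcal/mol; the geometries come from the gas phase for both media; a barrier means, for both members, the height above the reactant at its lowest located minimum; electronic energy and the level B3LYP-D3(BJ)/def2-SVP apply to every barrier here.

In the gas phase, the carbamoyl member has a barrier of 32.1 kcal/mol and the acetamido member one of 35.5 kcal/mol; between the two lies a gap of 3.4 kcal/mol, the carbamoyl member being the lower.

For the carbamoyl member the barrier in a conductor-like polarizable continuum model of acetonitrile is 32.5 kcal/mol, for the acetamido member it is 35.0 kcal/mol: the carbamoyl member has the lower barrier, by 2.5 kcal/mol.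

Set against the gas phase, the conductor-like model of acetonitrile moves the carbamoyl member's barrier by +0.4 kcal/mol and the acetamido member's by -0.5 kcal/mol; the gap, the acetamido member's barrier less the carbamoyl member's, goes from +3.4 kcal/mol to +2.5 kcal/mol: a move of 0.9 kcal/mol.

Among 249 counted pairs that 192 reactions of the class form, barriers move by 0.2 kcal/mol in the median, gaps by 0.3 kcal/mol, each taken without its sign; in eight of ten pairs the gap moves by 0.5 kcal/mol at most; the order that is called in the gas phase, in 150 pairs, stands in the conductor-like model of acetonitrile in 144, is turned round in none and is too close to call in 6; the count takes in this pair too.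

As for a further pair of this class, the gap in the conductor-like model of acetonitrile is estimated as the gap in the gas phase, plus or minus 0.5 kcal/mol in eight cases of ten; a barrier's own median move, 0.2 kcal/mol, does not exceed a gap's 0.3 kcal/mol; how true the continuum model is lies outside these numbers.

Worked on this pair: a move of 0.9 kcal/mol, beyond the allowance of 0.5 kcal/mol; the pair's order holds: the carbamoyl member has the lower barrier in the gas phase and in the conductor-like model of acetonitrile.

How often such an estimate holds was counted on some computed cases of the class; for further cases it may hold less often.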